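A chlorine sits right on one end of the diene and a propyl chain sits right on the aldehyde carbon, and those two groups are what I look at in `Cl[C:5]1=[CH:1][CH:8]=[CH:2]C1.CCC[CH:4]=[O:6]>>CCC[C@H:4]1[C@@H:2]2C[C@@:5](Cl)([CH:1]=[CH:8]2)[O:6]1`. C5 carries the chlorine, while C2, the other end of the diene, carries only a hydrogen. Those two carbons are linked through the methylene of the five-membered ring. C4 carries the propyl chain and a hydrogen, and O6 is the aldehyde oxygen.

Two bonds form: C2-C4 and C5-O6. C4-O6 drops to a single bond, C1-C5 and C2-C8 each drop to a single bond, and C8-C1 rises to a double bond. The ring methylene ends up as the one-carbon bridge of the product, and C5 holds both chlorine and oxygen.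

The step drawn here, read from left to right, is a hetero-Diels-Alder reaction of a diene with a heterodienophile.

The saddle point and the minima on both sides were optimised at B3LYP-D3(BJ)/def2-SVP, and each other level here is a single-point energy on those structures. At that saddle point the reacting atoms form a ring of six atoms, and its shape is endo, with propyl as the reference group. A synthetic chemist wants one figure to plan around, yet a barrier always belongs to some level. How high is this barrier? How far does the figure differ from level to level? What does the reaction energy come to?

Unless something else is named, barriers are counted from the separated molecules and given in electronic energy, in the gas phase, at B3LYP-D3(BJ)/def2-SVP. Begin with the two levels that share a functional and differ in basis set. From B3LYP-D3(BJ)/def2-SVP to M06-2X/6-311+G(d,p)//B3LYP-D3(BJ)/def2-SVP the barrier, counted from the separated molecules, rises by 2.7 kcal/mol; both barriers are in electronic energy in the gas phase. For the second of that pair, from B3LYP-D3(BJ)/def2-SVP to M06-2X/6-31G(d)//B3LYP-D3(BJ)/def2-SVP the barrier, counted from the separated molecules, moves by 0.9 kcal/mol: the two values count as about the same; both barriers are in electronic energy in the gas phase. For the last level, which pairs another functional with the basis set of the geometry's own level, from B3LYP-D3(BJ)/def2-SVP to PBE0-D3(BJ)/def2-SVP//B3LYP-D3(BJ)/def2-SVP the barrier, counted from the separated molecules, falls by 2.9 kcal/mol; both barriers are in electronic energy in the gas phase.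

Now the barriers themselves, level by level. Keeping the structures of the saddle point and of the minima on both sides as B3LYP-D3(BJ)/def2-SVP gave them, the barrier in electronic energy above the separated molecules in the gas phase is 18.1 kcal/mol at B3LYP-D3(BJ)/def2-SVP, 20.8 kcal/mol at M06-2X/6-311+G(d,p), 19.0 kcal/mol at M06-2X/6-31G(d) and 15.2 kcal/mol at PBE0-D3(BJ)/def2-SVP.

Now the two ends of the step, the product against the starting molecules. Taking the levels in that order again, the calculation gives a reaction energy that comes to -8.7 kcal/mol in electronic energy between the separate, relaxed molecules of the two sides at B3LYP-D3(BJ)/def2-SVP in the gas phase. Then comes a reaction energy that comes to -12.0 kcal/mol in electronic energy between the separate, relaxed molecules of the two sides at M06-2X/6-311+G(d,p)//B3LYP-D3(BJ)/def2-SVP in the gas phase. Next is a reaction energy that comes to -16.0 kcal/mol in electronic energy between the separate, relaxed molecules of the two sides at M06-2X/6-31G(d)//B3LYP-D3(BJ)/def2-SVP in the gas phase. The last level brings a reaction energy that comes to -16.8 kcal/mol in electronic energy between the separate, relaxed molecules of the two sides at PBE0-D3(BJ)/def2-SVP//B3LYP-D3(BJ)/def2-SVP in the gas phase.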